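The bonds to be made and broken can be read from the labels in `C[CH2:8][OH:7].C[C:6](Cc1ccco1)=[O:1]>>C[CH:8]=[O:7].C[C@@H:6](Cc1ccco1)[OH:1]`. H8 leaves C8 and ends on C6, so H8-C8 breaks and H8-C6 forms. H7 leaves O7 and ends on O1, so O7-H7 breaks and H7-O1 forms. As drawn, C8-O7 rises to a double bond, and C6-O1 drops to a single bond. The five-membered ring, joined to C6 through a methylene group, carries none of these bonds.

As drawn, from left to right, this step is an uncatalysed transfer of two hydrogens from an alcohol to a carbonyl group.

All the geometries come from one level: the saddle point and the minima on both sides were optimised at B3LYP-D3(BJ)/def2-SVP, in the gas phase. Every other level here is a single point on those geometries. How high is the barrier at the geometry's own level, and what is the reaction energy? How far do the two numbers differ from one level to the next?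

The first question comes before any other. The setting, unless another is named: electronic energy, B3LYP-D3(BJ)/def2-SVP, the gas phase, with a barrier measured from the separated molecules. The calculation arrives at a 19.8 kcal/mol barrier at B3LYP-D3(BJ)/def2-SVP in the gas phase, in electronic energy, above the separated molecules. For the two sides of the step, it gives a reaction energy of 0.7 kcal/mol at B3LYP-D3(BJ)/def2-SVP in the gas phase, in electronic energy, between the separate, relaxed molecules of the two sides.

What happens when the basis set alone is exchanged, at B3LYP-D3(BJ)/6-31G(d)? On those geometries the calculation returns a 23.2 kcal/mol barrier at B3LYP-D3(BJ)/6-31G(d)//B3LYP-D3(BJ)/def2-SVP in the gas phase, in electronic energy, above the separated molecules. Beside it stands a reaction energy of 1.2 kcal/mol at B3LYP-D3(BJ)/6-31G(d)//B3LYP-D3(BJ)/def2-SVP in the gas phase, in electronic energy, between the separate, relaxed molecules of the two sides. Going from B3LYP-D3(BJ)/def2-SVP to B3LYP-D3(BJ)/6-31G(d)//B3LYP-D3(BJ)/def2-SVP, in electronic energy in the gas phase, raises the barrier, counted from the separated molecules, by 3.4 kcal/mol.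

And with the dispersion term left out of that level, at B3LYP/6-31G(d)? Here the step has a 29.1 kcal/mol barrier at B3LYP/6-31G(d)//B3LYP-D3(BJ)/def2-SVP in the gas phase, in electronic energy, above the separated molecules. Its two sides are separated by a reaction energy of 1.3 kcal/mol at B3LYP/6-31G(d)//B3LYP-D3(BJ)/def2-SVP in the gas phase, in electronic energy, between the separate, relaxed molecules of the two sides. Going from B3LYP-D3(BJ)/def2-SVP to B3LYP/6-31G(d)//B3LYP-D3(BJ)/def2-SVP, in electronic energy in the gas phase, raises the barrier, counted from the separated molecules, by 9.3 kcal/mol.

Now another functional on the basis set of the geometry's own level: what does ωB97X-D/def2-SVP give? The computed values are a 23.4 kcal/mol barrier at ωB97X-D/def2-SVP//B3LYP-D3(BJ)/def2-SVP in the gas phase, in electronic energy, above the separated molecules and, for the step as a whole, a reaction energy of 1.1 kcal/mol at ωB97X-D/def2-SVP//B3LYP-D3(BJ)/def2-SVP in the gas phase, in electronic energy, between the separate, relaxed molecules of the two sides. Going from B3LYP-D3(BJ)/def2-SVP to ωB97X-D/def2-SVP//B3LYP-D3(BJ)/def2-SVP, in electronic energy in the gas phase, raises the barrier, counted from the separated molecules, by 3.6 kcal/mol.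

What of M06-2X/6-311+G(d,p), where functional and basis set are both new? On the same geometries the calculation yields a 27.8 kcal/mol barrier at M06-2X/6-311+G(d,p)//B3LYP-D3(BJ)/def2-SVP in the gas phase, in electronic energy, above the separated molecules. For the two sides, it yields a reaction energy of 1.4 kcal/mol at M06-2X/6-311+G(d,p)//B3LYP-D3(BJ)/def2-SVP in the gas phase, in electronic energy, between the separate, relaxed molecules of the two sides. Going from B3LYP-D3(BJ)/def2-SVP to M06-2X/6-311+G(d,p)//B3LYP-D3(BJ)/def2-SVP, in electronic energy in the gas phase, raises the barrier, counted from the separated molecules, by 8.0 kcal/mol.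

One level remains, again with both parts new: what does PBE0-D3(BJ)/def2-TZVP return? In the calculation the saddle point stands at a 22.2 kcal/mol barrier at PBE0-D3(BJ)/def2-TZVP//B3LYP-D3(BJ)/def2-SVP in the gas phase, in electronic energy, above the separated molecules. The step as a whole comes out with a reaction energy of 2.0 kcal/mol at PBE0-D3(BJ)/def2-TZVP//B3LYP-D3(BJ)/def2-SVP in the gas phase, in electronic energy, between the separate, relaxed molecules of the two sides. Going from B3LYP-D3(BJ)/def2-SVP to PBE0-D3(BJ)/def2-TZVP//B3LYP-D3(BJ)/def2-SVP, in electronic energy in the gas phase, raises the barrier, counted from the separated molecules, by 2.4 kcal/mol.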